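`Clc1ccc([N:8]=[N+:1]=[N-:9])cc1.CCO[C:7]#[CH:6]`

Five atoms make up the ring in which the bonds change: N8, N1 and N9 of the azide chain, and C7 and C6 of the alkyne. The step as drawn is `Clc1ccc([N:8]=[N+:1]=[N-:9])cc1.CCO[C:7]#[CH:6]>>CCO[c:7]1[n:8](-c2ccc(Cl)cc2)[n:1][n:9][cH:6]1`. The step drawn here, read from left to right, is a 1,3-dipolar cycloaddition of an azide to an alkyne.

Take the two reactants one at a time. The azide `Clc1ccc([N:8]=[N+:1]=[N-:9])cc1` is a chain of three nitrogens on a chlorophenyl ring. N8 is the nitrogen bonded to that ring, N1 stands in the middle with a formal positive charge, and N9 is the terminal atom with a formal negative charge. The alkyne `CCO[C:7]#[CH:6]` has a carbon-carbon triple bond between C7 and C6. C7 carries the ethoxy group, and C6 carries the hydrogen.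

Now the other side of the arrow. The product `CCO[c:7]1[n:8](-c2ccc(Cl)cc2)[n:1][n:9][cH:6]1` has a five-membered ring. Two bonds form, N8-C7 and N9-C6. The chlorophenyl ring stays on N8, the ethoxy group stays on C7, and C6 still carries its hydrogen. N1 remains between N8 and N9, and each nitrogen of the chain is now a ring atom. Every atom of both reactants stays in the product.

What remains open concerns the path between these two sides, and two conventions apply to all that comes. The setting, unless another is named: electronic energy, B3LYP-D3(BJ)/def2-SVP, the gas phase, with a barrier measured from the complex of the two partners. The bond orders are of Wiberg's kind, in the IAO basis.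

Where does the transition state lie? 30% of the stretch of the path in which the bonds change lies before the transition state. Take the pairs N8 with C7 and N9 with C6 at that place: 30% into the stretch of the path in which the bonds change, the electronic energy at B3LYP-D3(BJ)/def2-SVP in the gas phase stands at 19.9 kcal/mol above the complex of the two partners; N8-C7 is 2.20 Å long (bond order 0.24), N9-C6 is 2.19 Å long (0.29).

How high is the climb to this transition state? The calculation arrives at a barrier of 19.9 kcal/mol at B3LYP-D3(BJ)/def2-SVP in the gas phase, in electronic energy, above the complex of the two partners. Beside it stands a barrier of 23.9 kcal/mol at ωB97M-V/def2-TZVP//B3LYP-D3(BJ)/def2-SVP in the gas phase, in electronic energy, above the complex of the two partners.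

How far have the bond changes come at this transition state? Judged by how far the bond changes have come at the transition state, 21% on average (under 40% early, over 60% late), the transition state is early; the per cent of the stretch says where it lies on the way, which is another measure. The path has a single stage.

On the far side of the transition state, N8 with C7 and N9 with C6 are again the atoms to look at. 76% into the stretch of the path in which the bonds change, the electronic energy at B3LYP-D3(BJ)/def2-SVP in the gas phase stands at 22.1 kcal/mol below the complex of the two partners; N8-C7 is 1.74 Å long (bond order 0.84), N9-C6 is 1.58 Å long (1.03).

At 76% of that stretch the path is not yet at its end: the energy there lies 46.7 kcal/mol above the minimum at the product end of the path. For the step as a whole, the calculation gives a -68.8 kcal/mol reaction energy at B3LYP-D3(BJ)/def2-SVP in the gas phase, in electronic energy, between the minima at the two ends of the path.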